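At the saddle point of this step the reacting atoms form a ring of five atoms, and you can pick out every one of them by its label in the reaction as drawn: `C[CH:6]=[N+:8]=[N-:2].C[C:3](C)=[CH:1]C=O>>C[C@H:6]1[N:8]=[N:2][C@H:1](C=O)[C:3]1(C)C`. Which five are they? Three belong to the diazo compound `C[CH:6]=[N+:8]=[N-:2]`: C6, which carries a methyl group and a hydrogen, the central nitrogen N8, and the terminal nitrogen N2. Two belong to the aldehyde `C[C:3](C)=[CH:1]C=O`: C3, which carries two methyl groups, and C1, which carries a hydrogen and the aldehyde group.

Now read the drawn bonds. C6 and N2 are the two ends of a chain of three atoms, joined by double bonds through N8. N8 bears a formal positive charge and N2 a formal negative one. C3 and C1 are the two ends of a carbon-carbon double bond. What can you do with two such units? Join them end to end, and a ring closes. There are two ways to pair the ends, so which one does this step take? Look at the product, `C[C@H:6]1[N:8]=[N:2][C@H:1](C=O)[C:3]1(C)C`. C6 is bonded to C3, and N2 is bonded to C1. So the carbon with one methyl group meets the carbon with two, and the terminal nitrogen meets the carbon that holds the aldehyde group.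

What becomes of the rest? The product is a five-membered ring of C6, N8, N2, C1 and C3, with N8 and N2 joined by a double bond. The aldehyde group stays on C1, outside the ring, and its carbon-oxygen double bond stands on both sides of the arrow. Does anything leave? Nothing does: every atom of the two reactants stands in the product, and the drawing places both new bonds in the same step. The product as drawn has stereocentres at C6 and C1. At the transition state the aldehyde's carbonyl group is s-cis to the reacting C3-C1 double bond.

Each number in a solvent rests on single points at the gas-phase geometries, in electronic energy at B3LYP-D3(BJ)/def2-SVP, and is set against the gas phase; the barrier is counted from the complex of the two partners; up to 0.5 kcal/mol counts as about the same. In the calculation this ring closure has a barrier of 14.4 kcal/mol in the gas phase. With the conductor-like model, acetonitrile lowers the barrier by 1.1 kcal/mol; toluene lowers it by 0.6 kcal/mol. With SMD, acetonitrile lowers the barrier by 0.6 kcal/mol; toluene leaves it unchanged to the tenth of a kcal/mol: the second counts as about the same as in the gas phase. Between the conductor-like model and SMD the barrier differs most for toluene: by 0.6 kcal/mol, SMD's being the higher. Charges are IAO charges. The labelled atoms are C6, N8 and N2 of the diazo chain and C3 and C1 of the aldehyde: C6-C3 forms, N2-C1 forms, C6-N8 drops to a single bond and C3-C1 drops to a single bond. At the transition state the labelled atoms bear 0.30 e less charge, signs aside, than at the reactant end of the path. Take 100 steps computed alike whose labelled atoms bear over 0.10 e less charge, signs aside, at the transition state: acetonitrile in the conductor-like model lowers the barrier in 31 of them, leaves it about the same in 35 and raises it in 34; this step is among the 31 with the lower barrier; in SMD acetonitrile lowers this step's barrier.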